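I start with the bonds in `C[Si](C)(C)[C:8]1=[CH:6][C@H:7](C)[C:5](=O)[O:4][CH2:1]1>>C[Si](C)(C)[C:8](/[CH:6]=[CH:7]/C)=[CH2:1].O=[C:5]=[O:4]`. C7-C5 breaks. C1-O4 breaks. Those are the two bonds lost, and no new bond appears between atoms that were apart. Four bonds change order instead. C7-C6 rises to a double bond. C8-C1 rises to a double bond. O4-C5 rises to a double bond. C6-C8 drops to a single bond.

Now the structures. The reactant is a six-membered ring. It carries a methyl group and a trimethylsilyl group. C5 and O4 leave in one molecule. C1, C8, C6 and C7 stay behind as a chain with two double bonds, the trimethylsilyl group still on C8 and the methyl group still on C7.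

As drawn, from left to right, this step is a retro-hetero-Diels-Alder loss of carbon dioxide from a 3,6-dihydro-2-pyranone to a diene.

Three questions stand open. How high is the saddle point? What happens to that height when I change the kind of energy? What happens to it when I change the level on the same geometries? I take them one at a time.

I fix the convention now: barriers are counted from the reactant at its lowest located minimum; unless something else is named they are given in electronic energy, in the gas phase, at ωB97M-V/def2-TZVP//B3LYP-D3(BJ)/def2-SVP. I begin with the bare electronic energy, and the calculation finds a barrier of 44.9 kcal/mol in electronic energy above the reactant at its lowest located minimum at ωB97M-V/def2-TZVP//B3LYP-D3(BJ)/def2-SVP in the gas phase.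

Zero-point energy is the next kind. With it, I write a barrier of 42.1 kcal/mol in electronic energy with zero-point energy above the reactant at its lowest located minimum at ωB97M-V/def2-TZVP//B3LYP-D3(BJ)/def2-SVP in the gas phase.

The enthalpy of activation is the enthalpy of the saddle point minus that of the reactant, and it carries the zero-point energy and the thermal energy of both. For this step I write a barrier of 42.4 kcal/mol in enthalpy above the reactant at its lowest located minimum at ωB97M-V/def2-TZVP//B3LYP-D3(BJ)/def2-SVP in the gas phase.

Now free energy, with every mode harmonic. I note a barrier of 41.5 kcal/mol in free energy (harmonic, 1 atm) above the reactant at its lowest located minimum at ωB97M-V/def2-TZVP//B3LYP-D3(BJ)/def2-SVP in the gas phase. The low modes are the next switch. Treating them after Grimme brings a barrier of 41.7 kcal/mol in free energy (low modes after Grimme, 1 atm) above the reactant at its lowest located minimum at ωB97M-V/def2-TZVP//B3LYP-D3(BJ)/def2-SVP in the gas phase.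

The standard state is the last switch. The harmonic treatment then gives a barrier of 41.5 kcal/mol in free energy (harmonic, 1 M) above the reactant at its lowest located minimum at ωB97M-V/def2-TZVP//B3LYP-D3(BJ)/def2-SVP in the gas phase. The treatment after Grimme gives a barrier of 41.7 kcal/mol in free energy (low modes after Grimme, 1 M) above the reactant at its lowest located minimum at ωB97M-V/def2-TZVP//B3LYP-D3(BJ)/def2-SVP in the gas phase.

Now I hold the geometries fixed and turn to the level. Keeping the structures of the saddle point and of the minima on both sides as B3LYP-D3(BJ)/def2-SVP gave them, the barrier in electronic energy above the reactant at its lowest located minimum in the gas phase is 39.0 kcal/mol at B3LYP-D3(BJ)/def2-SVP, 46.0 kcal/mol at M06-2X/def2-TZVP, 44.1 kcal/mol at PBE0-D3(BJ)/def2-SVP and 44.9 kcal/mol at ωB97M-V/def2-TZVP.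

I read two of these against the level of the geometry. Going from B3LYP-D3(BJ)/def2-SVP to M06-2X/def2-TZVP//B3LYP-D3(BJ)/def2-SVP, in electronic energy in the gas phase, raises the barrier, counted from the reactant at its lowest located minimum, by 7.0 kcal/mol. Likewise, going from B3LYP-D3(BJ)/def2-SVP to PBE0-D3(BJ)/def2-SVP//B3LYP-D3(BJ)/def2-SVP, in electronic energy in the gas phase, raises the barrier, counted from the reactant at its lowest located minimum, by 5.2 kcal/mol.

Where does the step lead? The step has a 0.3 kcal/mol reaction energy in electronic energy between the minima at the two ends of the path at B3LYP-D3(BJ)/def2-SVP in the gas phase. The step shows a 1.0 kcal/mol reaction energy in electronic energy between the minima at the two ends of the path at ωB97M-V/def2-TZVP//B3LYP-D3(BJ)/def2-SVP in the gas phase.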